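Chlorine marks one end of this seven-carbon chain and a methyl group the other: `Cl[C:6](/[CH:4]=[CH:9]\[CH:7]=[CH:1]/[CH3:8])=[CH:2]\Cl>>Cl/[C:6](=[CH:4]/[CH:9]=[CH:7]\[CH:1]=[CH2:8])[CH2:2]Cl`. The reactant is a triene that bears two chlorines. C2, at the chlorine end, carries one chlorine and one hydrogen; its neighbour C6 carries the second chlorine and is joined to C4. At the other end, C8 is the methyl carbon, attached to C1, and the four carbons C1, C7, C9 and C4 in the middle of the chain carry hydrogen alone. The hydrogen on the move, H8, is one of the three on C8. It travels to C2, at the opposite end of the chain: the H8-C8 bond breaks and the H8-C2 bond forms. Along the chain, C6-C2, C9-C4 and C1-C7 each drop to a single bond, while C8-C1, C7-C9 and C4-C6 each rise to a double bond. In the product, C8 is a methylene end, and C2, now bearing the former H8, is a chloromethyl carbon on C6.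

A card (the numbers of one class's reactions, counted together) of this reaction's class rests on 47 reactions that we have computed ourselves; each is, as drawn, a [1,7]-sigmatropic hydrogen shift; they all start from a hepta-1,3,5-triene with one group, at position 3, or a hepta-1,3,5-triene with two groups, at positions 1 and 2, or 2 and 7, and bear the hydrogen that shifts on carbon 7 of that chain; of each the card counts the path that forms the new double bonds in the (E) and (Z) forms. Energies are electronic energies at ωB97M-V/def2-TZVP//B3LYP-D3(BJ)/def2-SVP in the gas phase; a barrier counts from the minimum at the reactant end of the path. With 23.9 kcal/mol as their median, eight of ten of the card's barriers fall between 23.0 kcal/mol and 27.1 kcal/mol. For a member left out, the estimate by the others' median lies 1.3 kcal/mol from its calculated barrier on the mean; it comes within two kcal/mol for 70% of the members. The estimate for this reaction is 23.8 kcal/mol: the median of the members beside it. This reaction's calculated barrier is 27.2 kcal/mol. Among the card's barriers this one lies at the upper edge of the span that holds eight of ten, within 0.1 kcal/mol of that end. By 3.4 kcal/mol the estimate is too low: a miss larger than the card's mean error, 1.3 kcal/mol. At the saddle point, the card has H8-C2 between 1.35 Å and 1.39 Å in eight of ten reactions and estimates 1.37 Å; calculated: 1.35 Å; the card has H8-C8 between 1.36 Å and 1.39 Å in eight of ten reactions and estimates 1.37 Å; calculated: 1.37 Å.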